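Which way round does a sulfonyl azide add to a nitroalkene, and how can I work that out from the structures?

Start with the two partners as drawn, `O=S(=O)(c1ccccc1)[N:6]=[N+:2]=[N-:1]` and `C/[CH:7]=[CH:5]\[N+](=O)[O-]`. In the azide, N6 carries the benzenesulfonyl group, N2 is the central nitrogen with the formal positive charge, and N1 is the terminal nitrogen, with no substituent and a formal negative charge. In the alkene, C5 carries the nitro group and C7 carries the methyl group, and each of these two carbons also has one hydrogen. The azide offers two ends, N6 and N1, and the alkene offers two ends, C5 and C7, so there are two ways to pair them.

One pairing is drawn as `O=S(=O)(c1ccccc1)[N:6]=[N+:2]=[N-:1].C/[CH:7]=[CH:5]\[N+](=O)[O-]>>C[C@H:7]1[N:1]=[N:2][N:6](S(=O)(=O)c2ccccc2)[C@H:5]1[N+](=O)[O-]`. Here N6-C5 forms and N1-C7 forms, in the same step. The nitro-bearing carbon ends up bonded to the nitrogen that holds the sulfonyl group, and the methyl-bearing carbon ends up bonded to N1. The rival pairing is `O=S(=O)(c1ccccc1)[N:6]=[N+:2]=[N-:1].C/[CH:7]=[CH:5]\[N+](=O)[O-]>>C[C@@H:7]1[N:6](S(=O)(=O)c2ccccc2)[N:2]=[N:1][C@@H:5]1[N+](=O)[O-]`. Here N6-C7 forms and N1-C5 forms, again in the same step, and the neighbours in the ring are swapped: the methyl-bearing carbon sits on the sulfonyl nitrogen and the nitro-bearing carbon sits on N1. On each route C5-C7 drops to a single bond, N6-N2 drops to a single bond, and the reacting atoms form a ring of five atoms at the transition state. I will call the two routes the nitro-bearing carbon at substituted nitrogen path and the nitro-bearing carbon at terminal nitrogen path, the names that say which neighbour C5 receives.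

The drawings settle the bonds and leave the rest open. How high is the barrier on each path? Which orientation comes out ahead, and by how much? And in what way do the two transition states differ?

A word on the energies comes first: energies are given in electronic energy at ωB97M-V/def2-TZVP//B3LYP-D3(BJ)/def2-SVP in the gas phase, unless something else is named, and a barrier is counted from the separated molecules. Both paths start from the same pair of molecules, and in the calculation from the nitro-bearing carbon at terminal nitrogen path to the nitro-bearing carbon at substituted nitrogen path the barrier in electronic energy above the separated molecules at ωB97M-V/def2-TZVP//B3LYP-D3(BJ)/def2-SVP in the gas phase goes up by 3.2 kcal/mol, from 18.5 kcal/mol to 21.7 kcal/mol. On the question of orientation, the nitro-bearing carbon at terminal nitrogen path is favoured over the nitro-bearing carbon at substituted nitrogen path, of the paths computed.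

Now look at the other end of each path, the finished ring. The reaction energy in electronic energy between the separate, relaxed molecules of the two sides at ωB97M-V/def2-TZVP//B3LYP-D3(BJ)/def2-SVP in the gas phase on the nitro-bearing carbon at terminal nitrogen path, -27.1 kcal/mol, is higher than that on the nitro-bearing carbon at substituted nitrogen path, -32.1 kcal/mol.

Next come the transition states themselves, and for these one note on terms is needed: bond orders are Wiberg bond orders in the IAO basis and charges are IAO charges, at B3LYP-D3(BJ)/def2-SVP. Where does each transition state lie between the partners and the ring? The transition state is early in both paths. Two measures can be set beside each other straight away, the share of bond change and the charge on the sulfonyl nitrogen: the two paths are about the same in the mean share of their change in bond order that the two forming bonds have made and the charge on N6, all at the transition state.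

What differs, then? How evenly are the two new bonds made on each path? The synchronicity at the transition state of the nitro-bearing carbon at terminal nitrogen path, 0.97, is larger than that at the transition state of the nitro-bearing carbon at substituted nitrogen path, 0.86. For the pair of new bonds on the one path, at the transition state of the nitro-bearing carbon at terminal nitrogen path, N6-C7 and N1-C5 are about equally far along.

Then turn to the charges, atom by atom, beginning with the terminal nitrogen. The charge on N1 at the transition state of the nitro-bearing carbon at terminal nitrogen path, -0.11 e, is more positive than that at the transition state of the nitro-bearing carbon at substituted nitrogen path, -0.14 e. The calculation places on the nitro-bearing carbon a charge of -0.13 e on C5 at the transition state of the nitro-bearing carbon at terminal nitrogen path and a charge of -0.06 e on C5 at the transition state of the nitro-bearing carbon at substituted nitrogen path. The methyl-bearing carbon in the computed structures has a charge of -0.04 e on C7 at the transition state of the nitro-bearing carbon at terminal nitrogen path and a charge of -0.10 e on C7 at the transition state of the nitro-bearing carbon at substituted nitrogen path.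

Last, set the two paths side by side at the level used for the geometries: the barrier in electronic energy above the separated molecules at B3LYP-D3(BJ)/def2-SVP in the gas phase on the nitro-bearing carbon at substituted nitrogen path, 14.1 kcal/mol, is higher than that on the nitro-bearing carbon at terminal nitrogen path, 11.7 kcal/mol.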